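The bonds to be made and broken can be read from the labelled reaction `CC[C:3]#[N+:7][CH2-:4].C/[N:6]=[CH:2]/CC(F)F>>CC[C:3]1=[N:7][CH2:4][N:6](C)[C@H:2]1CC(F)F`. The step drawn here, read from left to right, is a 1,3-dipolar cycloaddition of a nitrile ylide to an imine. Two bonds form, C3-C2 and C4-N6, and each joins an atom of one molecule to an atom of the other. C2-N6 drops to a single bond. Between C3 and N7, the triple bond of the ylide is replaced by a double bond. Neither of these atom pairs comes apart: what is gone on the product side is one bond from each multiple bond. The ylide is a three-atom chain of C3, N7 and C4, with a formal positive charge on N7 and a formal negative charge on C4. C3 bears an ethyl group, and C4 is a methylene end with two hydrogens. In the imine, N6 bears a methyl group, while C2 bears one hydrogen and a difluoroethyl group, with both fluorines on its terminal carbon. The methyl and difluoroethyl groups are drawn trans across C2-N6. The product is a single neutral molecule with no formal charges. Its five-membered ring runs through C3, N7, C4, N6 and C2, and it holds two nitrogens, with C4 between them. C2 is a stereocentre in the product, drawn with one defined configuration. The geometries, the harmonic frequencies and the energies all come from one level, B3LYP-D3(BJ)/def2-SVP in the gas phase; in this class two molecules become one; a reaction energy here is the product side's energy less the reactant side's, taken between the separate, relaxed molecules of the two sides. For this step the calculation gives a reaction energy of -65.3 kcal/mol in electronic energy and of -59.4 kcal/mol with zero-point energy: its correction is +5.9 kcal/mol. Zero-point energy is what vibrations hold even at absolute zero; where two molecules join, part of their translation and rotation turns into new vibrations, which add to the product side's zero-point energy. Whatever the class, over 22,029 computed steps in which two molecules become one, the largest with 28 non-hydrogen atoms, +4.5 kcal/mol is the median correction, and from +3.4 kcal/mol to +5.6 kcal/mol lie four in five; without a class to go by, the estimate is the electronic reaction energy plus 4.5 kcal/mol, give or take 1.1 kcal/mol. That count is mostly of cycloadditions, though, and a whole class of any kind can lie outside its margin. For the 45 steps counted in this class alone the correction has a median of +5.9 kcal/mol and spans +5.7 kcal/mol to +6.5 kcal/mol in four cases of five; the step told here stands inside that range. The class's rule gives a further step's reaction energy with zero-point energy as its electronic reaction energy plus 5.9 kcal/mol, give or take 0.6 kcal/mol, that range's farthest reach from its median; both margins are on the correction between the two kinds of energy, neither on the level's own error. Worked on this step, the rule by the count of molecules gives -60.8 kcal/mol; computed: -59.4 kcal/mol; 1.4 kcal/mol apart, outside the count's margin of 1.1 kcal/mol. With the class's median, -65.3 kcal/mol plus 5.9 kcal/mol, the estimate for this step, -59.4 kcal/mol, meets the computed value to the tenth; of the two the class's rule lands nearer.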